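In `CC(=O)Oc1ccc([C:1]#[N+:8][S-:9])cc1.C[CH:4]=[CH2:6]>>CC(=O)Oc1ccc([C:1]2=[N:8][S:9][C@@H:4](C)[CH2:6]2)cc1`, two bonds have to be made, C1-C6 and S9-C4, and none is broken outright. Two bonds give up order instead: C1-N8 drops to a double bond, and C6-C4 drops to a single bond. One partner is a nitrile sulfide: C1 carries the aryl ring and is triply bonded to N8, N8 carries the formal positive charge, and S9, at the end of the chain, carries the formal negative charge. The acetate ester stands on the ring carbon para to the one bonded to C1, and it appears unchanged in the product. The other partner is propene, whose double bond joins C4, which bears the methyl group and one hydrogen, to C6, the methylene end. The chain of C1, N8 and S9 has two ends, C1 and S9, and the alkene has two ends, C4 and C6. The drawn product pairs C1 with the methylene end C6, and S9 with the methyl-bearing C4. The nitrogen-sulfur bond stays in place, so the product holds a five-membered ring of C1, N8, S9, C4 and C6. Both formal charges are gone from the drawn product. C4 is a stereocentre there, drawn with one configuration, and it carries the methyl group next to S9. No hydrogen changes its atom: C6 remains a methylene group, now between C1 and C4. Both new bonds belong to the same step, which runs from the two partners through one saddle point to the ring. How high is that saddle point?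

No structure was relaxed in a solvent: each number there rests on single points at the gas-phase geometries and is set against the gas phase; energies are electronic, at B3LYP-D3(BJ)/def2-SVP, the barrier counted from the complex of the two partners; 0.5 kcal/mol or less counts as about the same. The calculation finds a barrier of 11.4 kcal/mol in the gas phase for this cycloaddition. The conductor-like model raises the barrier by 0.9 kcal/mol in acetonitrile and raises it by 0.5 kcal/mol in toluene: the second counts as about the same as in the gas phase. SMD raises the barrier by 0.8 kcal/mol in acetonitrile and raises it by 0.7 kcal/mol in toluene. Which of the two continuum models is used, the conductor-like one or SMD, moves the barrier by no more than 0.5 kcal/mol for either solvent. By charge is meant the IAO charge. The labelled atoms are C1, the carbon bearing the aryl ring; N8 and S9, the nitrogen and sulfur of the nitrile sulfide; and C4 and C6, the methyl-bearing and methylene carbons of propene: C1-C6 and S9-C4 form, C1-N8 drops to a double bond and C6-C4 drops to a single bond. Signs aside, the labelled atoms bear about as much charge at the transition state as at the reactant end of the path. In every 100 steps computed alike whose labelled atoms bear about as much charge, signs aside, at the transition state, acetonitrile in the conductor-like model lowers the barrier in 46, raises it in 18 and leaves it about the same in 36: this step belongs to the 18 with the higher barrier; in SMD acetonitrile raises this step's barrier.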